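What could the forecaster see, and what not? The forecaster could see the structures, the bonds that change, the level and the medium; it could see no number of the calculation. The step as drawn is `NC(=O)C[C:7](=[O:2])[OH:1].[O:4]=[CH:11][OH:10]>>NC(=O)C[C:7]([OH:2])=[O:1].[OH:4][CH:11]=[O:10]`. The step drawn here, read from left to right, is a tautomerisation by a 1,3-proton shift over a carboxylic acid. Partner A is `NC(=O)CC(=O)O`, which bears O1, O2, H1 and C7, and partner B is `O=CO`, which bears O4, H10, O10 and C11.

What can anyone read off this drawing? H1 leaves O1 for O4, and H10 leaves O10 for O2. H1-O1 and H10-O10 break, while H1-O4 and O2-H10 form. At C7, O1-C7 gains double-bond character and C7-O2 drops to a single bond. At C11, C11-O10 gains double-bond character and O4-C11 drops to a single bond.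

What might be reasoned from that alone? The forecaster pictured two protons crossing between oxygens in one cyclic arrangement of the two partners. It reasoned that the heavy atoms would stay nearly in place. The forecaster concluded that such a step should have a low barrier. The forecaster reasoned that each partner would end as the same molecule, so the path should be nearly symmetric. It expected a central transition state with both protons roughly midway between their oxygens. The forecaster thought that the amide side chain would make partner A the marginally better donor. It reasoned that H1 would run a little ahead of H10 and that H1-O1 would be slightly longer than H10-O10.

None of that is a measurement of the path, so the sceptic starts with geometry. How far does each breaking bond stretch? On the side of partner A, the calculation starts from an H1-O1 distance of 1.01 Å at the reactant end of the path and arrives at an H1-O1 distance of 1.23 Å at the transition state. The forecast of 1.22 Å for H1-O1 came out 0.01 Å too short, which counts as a hit. On the side of partner B, the optimised structures have an H10-O10 distance of 1.01 Å at the reactant end of the path and an H10-O10 distance of 1.21 Å at the transition state. The forecast of 1.18 Å for H10-O10 came out 0.03 Å too short, which counts as a hit.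

And the bonds that form? The saddle point holds an H1-O4 distance of 1.20 Å and an O2-H10 distance of 1.22 Å. The path ends with an H1-O4 distance of 1.01 Å at the product end of the path and an O2-H10 distance of 1.01 Å.

A distance alone leaves a question open: how much of each bond is there at the saddle point? Charges are IAO charges and bond orders are Wiberg bond orders in the IAO basis, at B3LYP-D3(BJ)/ma-def2-SVP (with p functions on hydrogen). For the two bonds that form, the calculation has H1-O4 with a bond order of 0.44 at the transition state and O2-H10 with a bond order of 0.42. The two that break stand at H1-O1 with a bond order of 0.42 and H10-O10 with a bond order of 0.43. Around C7 the structure has O1-C7 with a bond order of 1.44 and C7-O2 with a bond order of 1.40. Around C11 it has C11-O10 with a bond order of 1.45 and O4-C11 with a bond order of 1.45. The four forming and breaking bonds have made 51% of their change in bond order on average. The blind forecast that the transition state would be central holds: the transition state is central.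

What, then, does the crossing cost? Energies are needed now. Unless something else is named, an energy here is an electronic energy at ωB97M-V/def2-TZVP on geometries from B3LYP-D3(BJ)/ma-def2-SVP (with p functions on hydrogen) in a conductor-like polarizable continuum model of water, and a barrier is counted from the complex of the two partners; the geometries were optimised in that medium too. The price for the first partner is 25.9 kcal/mol of electronic energy to distort partner A into its transition-state shape at B3LYP-D3(BJ)/ma-def2-SVP (with p functions on hydrogen) in a conductor-like polarizable continuum model of water. The second partner needs 22.5 kcal/mol of electronic energy to distort partner B into its transition-state shape at B3LYP-D3(BJ)/ma-def2-SVP (with p functions on hydrogen) in a conductor-like polarizable continuum model of water. Against these stands an electronic interaction energy of -54.4 kcal/mol between the two distorted partners at the transition state at B3LYP-D3(BJ)/ma-def2-SVP (with p functions on hydrogen) in a conductor-like polarizable continuum model of water.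

Which pairing of frontier orbitals has the narrower gap? The gap from the HOMO of partner B to the LUMO of partner A at B3LYP-D3(BJ)/ma-def2-SVP (with p functions on hydrogen), 7.8 eV, is larger than the gap from the HOMO of partner A to the LUMO of partner B at B3LYP-D3(BJ)/ma-def2-SVP (with p functions on hydrogen), 7.0 eV.

How do the two ends of the path compare? Between them the calculation places a 0.6 kcal/mol reaction energy in electronic energy between the minima at the two ends of the path at ωB97M-V/def2-TZVP//B3LYP-D3(BJ)/ma-def2-SVP (with p functions on hydrogen) in a conductor-like polarizable continuum model of water.

One question remains: how high is the saddle point? The answer is a barrier of 7.0 kcal/mol in electronic energy above the complex of the two partners at ωB97M-V/def2-TZVP//B3LYP-D3(BJ)/ma-def2-SVP (with p functions on hydrogen) in a conductor-like polarizable continuum model of water. The blind forecast of 6.0 kcal/mol for the barrier in electronic energy above the complex of the two partners at ωB97M-V/def2-TZVP//B3LYP-D3(BJ)/ma-def2-SVP (with p functions on hydrogen) in a conductor-like polarizable continuum model of water came out 1.0 kcal/mol too low, which counts as a hit.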